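What sits where in `C[C:10]1=[C:6](c2cccc([N+](=O)[O-])c2)[CH2:7][CH:4]=[CH:9][CH2:5]1>>C[c:10]1[c:6](-c2cccc([N+](=O)[O-])c2)[cH:7][cH:4][cH:9][cH:5]1.[H][H]`: the ring carbons C7 and C5 each carry a hydrogen that leaves, H7 on C7 and H5 on C5. C7 is bonded to C6, which bears the nitrophenyl group. C5 is bonded to C10, which bears the methyl group. C4 and C9 carry no substituent and share a double bond. H7-C7 and C5-H5 break, and H7-H5 forms.

As drawn, from left to right, this step is a loss of dihydrogen from a cyclohexa-1,4-diene to an arene.

The forecaster pictured both hydrogens leaving through one cyclic transition state, with the electrons moving in a closed loop. It reasoned that both breaking bonds would stretch while H7-H5 was only partly formed, and that this should set the height of the barrier. The forecaster judged that the methyl and nitrophenyl groups would do little to the core. It expected the aryl group to gain conjugation with the new ring and to ease the barrier slightly. For the energy of the whole step, it reasoned that the new arene ring should more than repay the trade of the two breaking bonds for H7-H5. The biaryl conjugation should add a small extra push downhill.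

Now the calculation. What follows is electronic energy at ωB97M-V/def2-TZVP on geometries from B3LYP-D3(BJ)/def2-SVP in the gas phase wherever nothing else is named, with each barrier counted from the reactant at its lowest located minimum. The saddle point stands at a barrier in electronic energy above the reactant at its lowest located minimum at ωB97M-V/def2-TZVP//B3LYP-D3(BJ)/def2-SVP in the gas phase that comes to 49.3 kcal/mol. The blind forecast of 46.0 kcal/mol for the barrier in electronic energy above the reactant at its lowest located minimum at ωB97M-V/def2-TZVP//B3LYP-D3(BJ)/def2-SVP in the gas phase was 3.3 kcal/mol too low.

Next comes the kind of energy, one term at a time. Zero-point energy leaves a barrier in electronic energy with zero-point energy above the reactant at its lowest located minimum at ωB97M-V/def2-TZVP//B3LYP-D3(BJ)/def2-SVP in the gas phase that comes to 44.9 kcal/mol. Enthalpy brings a barrier in enthalpy above the reactant at its lowest located minimum at ωB97M-V/def2-TZVP//B3LYP-D3(BJ)/def2-SVP in the gas phase that comes to 44.4 kcal/mol. Free energy comes to the step as a barrier in free energy (harmonic, 1 atm) above the reactant at its lowest located minimum at ωB97M-V/def2-TZVP//B3LYP-D3(BJ)/def2-SVP in the gas phase that comes to 45.7 kcal/mol.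

Low modes after Grimme: each vibration's entropy is placed between that of a harmonic oscillator and that of a free rotor, closer to the rotor the softer the vibration, while zero-point energy and enthalpy stay harmonic. That treatment yields a barrier in free energy (low modes after Grimme, 1 atm) above the reactant at its lowest located minimum at ωB97M-V/def2-TZVP//B3LYP-D3(BJ)/def2-SVP in the gas phase that comes to 45.5 kcal/mol.

The standard state is the last switch. The harmonic route then reaches a barrier in free energy (harmonic, 1 M) above the reactant at its lowest located minimum at ωB97M-V/def2-TZVP//B3LYP-D3(BJ)/def2-SVP in the gas phase that comes to 45.7 kcal/mol. The Grimme route reaches a barrier in free energy (low modes after Grimme, 1 M) above the reactant at its lowest located minimum at ωB97M-V/def2-TZVP//B3LYP-D3(BJ)/def2-SVP in the gas phase that comes to 45.5 kcal/mol.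

Now where the step leads. The path ends with a reaction energy in electronic energy between the minima at the two ends of the path at ωB97M-V/def2-TZVP//B3LYP-D3(BJ)/def2-SVP in the gas phase that comes to 0.5 kcal/mol. The geometry level has a reaction energy in electronic energy between the minima at the two ends of the path at B3LYP-D3(BJ)/def2-SVP in the gas phase that comes to -2.2 kcal/mol. The step also shows a reaction energy in electronic energy between the separate, relaxed molecules of the two sides at ωB97M-V/def2-TZVP//B3LYP-D3(BJ)/def2-SVP in the gas phase that comes to 1.7 kcal/mol. The blind forecast of -9.0 kcal/mol for the reaction energy in electronic energy between the separate, relaxed molecules of the two sides at ωB97M-V/def2-TZVP//B3LYP-D3(BJ)/def2-SVP in the gas phase was 10.7 kcal/mol too low.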